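`[CH2:3]=[N+:2]=[N-:8].CS(=O)(=O)[C:6]#[N:5]>>CS(=O)(=O)[C:6]1=[N:5][N:8]=[N:2][CH2:3]1`

`[CH2:3]=[N+:2]=[N-:8].O=S(=O)(c1ccc(Cl)cc1)[C:6]#[N:5]>>O=S(=O)(c1ccc(Cl)cc1)[C:6]1=[N:5][N:8]=[N:2][CH2:3]1`

Each of the two reactions drawn here, read from left to right, is a 1,3-dipolar cycloaddition of a diazo compound to a cyano group.

Same in the methyl member and the 4-chlorophenyl member: one partner is diazomethane, a chain with the methylene carbon C3 double-bonded to the central nitrogen N2, and N2 double-bonded to the terminal nitrogen N8. N2 carries the formal plus charge, N8 the formal minus. The other partner in each is a sulfonyl cyanide: a sulfur with two doubly bonded oxygens, attached to C6 of the cyano group, with a triple bond C6-N5.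

Bonds, for both: C3-C6 forms and N8-N5 forms, so the two ends of the diazomethane chain close onto the two atoms of the cyano group. No bond breaks as drawn. C3-N2 drops to a single bond. C6-N5 drops to a double bond.

The one change is the group on sulfur: a methyl group in the methyl member, and in the 4-chlorophenyl member a benzene ring with chlorine opposite the carbon bonded to sulfur. Sulfur is bonded to C6, one of the atoms taking a new bond, so the changed group stands on no reacting atom and next to none, with sulfur between it and C6.

Each product is an uncharged five-membered ring of C6, N5, N8, N2 and C3, with double bonds between C6 and N5 and between N8 and N2, and the sulfonyl group on C6.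

Both members' barriers are counted from the separated molecules; each structure is the one optimised at B3LYP-D3(BJ)/def2-SVP, whatever the level of its energy; at 1.0 kcal/mol or less a gap counts as too close to call; electronic energy and the gas phase apply to every barrier here. The methyl member comes to a barrier of 4.6 kcal/mol at M06-2X/def2-TZVP, the 4-chlorophenyl member to one of 6.3 kcal/mol; the methyl member's is the lower by 1.7 kcal/mol. At ωB97M-V/def2-TZVP the barrier is 4.9 kcal/mol for the methyl member and 6.2 kcal/mol for the 4-chlorophenyl member; between the two lies a gap of 1.3 kcal/mol, the methyl member being the lower. Between M06-2X/def2-TZVP and ωB97M-V/def2-TZVP the two barriers move by +0.3 kcal/mol (the methyl member) and -0.1 kcal/mol (the 4-chlorophenyl member); with its sign, as the 4-chlorophenyl member's barrier less the methyl member's, the gap reads +1.7 kcal/mol and then +1.3 kcal/mol: a move of 0.4 kcal/mol. With 47 pairs of 39 reactions of this class counted, the sizes of the moves have these medians: 1.3 kcal/mol for a barrier, 0.4 kcal/mol for a gap; for eight of ten gaps the move is 1.2 kcal/mol or less; of the 37 pairs whose gap is called at M06-2X/def2-TZVP, the order at ωB97M-V/def2-TZVP is the same in 35, the reverse in none and too close to call in 2; this pair is among those counted. For a further pair of this class, carry the gap over from M06-2X/def2-TZVP to ωB97M-V/def2-TZVP unchanged and allow 1.2 kcal/mol, which covers eight cases of ten; a single barrier is another matter: its median move, 1.3 kcal/mol, is at least twice the gap's, 0.4 kcal/mol; none of these numbers says how accurate either level is. This pair's gap moves by 0.4 kcal/mol, within the allowance of 1.2 kcal/mol; the methyl member has the lower barrier at M06-2X/def2-TZVP and at ωB97M-V/def2-TZVP alike: the order holds.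

How often such an estimate holds was counted on some computed cases of the class; for further cases it may hold less often.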